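`C[CH:9](O)[OH:4].C[CH:3]=[O:2]`

C9 carries a methyl group, a second hydroxyl group, the hydroxyl group of O4 and the hydrogen H9, and C3 carries a methyl group, a hydrogen and the doubly bonded O2: `C[CH:9](O)[OH:4].C[CH:3]=[O:2]>>C[C:9](O)=[O:4].C[CH2:3][OH:2]`.

A carbon-hydrogen bond forms, a hydrogen-oxygen bond forms, a carbon-hydrogen bond breaks, a hydrogen-oxygen bond breaks, a carbon-oxygen single bond becomes a double bond and a carbon-oxygen double bond becomes a single bond: this step and the other members of its class, steps that start from two molecules, taken from a public data set and computed anew, share this pattern of bonds. Of a structure only the changing bonds, and which of them have an atom in common, decide on membership; 9 non-hydrogen atoms is the largest member's size.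

The left-hand molecule is the hydrate of acetaldehyde, with two hydroxyl groups on one carbon, and its partner is acetaldehyde itself. H9 and H4 are the two hydrogens that change hands. H9 leaves C9 and lands on the aldehyde carbon: C9-H9 breaks and C3-H9 forms. H4 leaves O4 and lands on the aldehyde oxygen: O4-H4 breaks and H4-O2 forms. C9-O4 rises to a double bond, and C3-O2 drops to a single bond. At the saddle point the six reacting atoms C9, H9, C3, O2, H4 and O4 form a ring. The hydrate ends as acetic acid, oxidised, with O4 as the new carbonyl oxygen on C9, and acetaldehyde ends as ethanol, reduced, with H9 new on C3 and H4 new on O2.

Counted from the separated molecules: electronic energies, gas phase, geometries from B3LYP-D3(BJ)/def2-SVP throughout. Between B3LYP/def2-SVP and B3LYP-D3(BJ)/def2-SVP this step's barrier moves by -4.2 kcal/mol: from 19.1 kcal/mol to 14.9 kcal/mol. The 30 steps of its class computed alike show -4.2 kcal/mol in the median for that change, eight of ten between -5.1 kcal/mol and -3.3 kcal/mol: this step lies inside that span. What carries over to a next step computed alike is the barrier at B3LYP/def2-SVP plus the class's median, with an allowance of 0.9 kcal/mol, as an estimate of the barrier at B3LYP-D3(BJ)/def2-SVP: the sum lay that near in eight of ten or more of the steps counted. Two distances for this step: 4.2 kcal/mol between its barriers at B3LYP/def2-SVP and at B3LYP-D3(BJ)/def2-SVP as they stand, 0.0 kcal/mol once the median is added (14.9 kcal/mol): the latter is within the allowance. This step belongs to the 30 steps counted.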